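`C[C@H:1]1[C:9](=O)[CH:5]=[C:7]1OC(F)(F)F`

With a methyl group and one hydrogen on C1, a trifluoromethoxy group on C7 and one hydrogen on C5, the reactant in `C[C@H:1]1[C:9](=O)[CH:5]=[C:7]1OC(F)(F)F>>C/[CH:1]=[C:7](/OC(F)(F)F)[CH:5]=[C:9]=O` is a four-membered carbon ring. The ring runs from C1 through C9 and C5 to C7 and closes back to C1. C9 is a ketone carbon, doubly bonded to its oxygen and singly bonded to the stereogenic C1 and to C5. C5 and C7 share the one carbon-carbon double bond of the ring, and the oxygen of the trifluoromethoxy group is attached directly to C7. C9-C1 breaks, and the ring opens to a chain of four carbons with the methyl group at its end. C9-C5 rises to a double bond, which leaves C9 with two double bonds, one to its oxygen and one to C5. C5-C7 drops to a single bond. C7-C1 rises to a double bond, drawn in the (E) form, with the methyl group on C1 opposite the trifluoromethoxy group on C7, and C1 is no longer stereogenic.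

Of this reaction's class 40 reactions are computed by us and summarised on a card (the numbers of one class's reactions, counted together); each is, as drawn, an electrocyclic ring opening of a cyclobutenone to a vinylketene; all of them start from a 4-methylcyclobutenone with a group at position 3; where a reaction has more than one path, the card counts the one that forms the new stereogenic double bond in the (E) form. All energies here are electronic, at ωB97M-V/def2-TZVP//B3LYP-D3(BJ)/def2-SVP in the gas phase, and a barrier is measured from the minimum at the reactant end of the path. Eight of ten barriers of the card lie between 28.8 kcal/mol and 32.1 kcal/mol; the median is 31.4 kcal/mol. With each member left out in turn, the median of the others misses its barrier by 1.0 kcal/mol on the mean and comes within two kcal/mol for 78% of them. The other members' median gives this reaction 31.4 kcal/mol. The barrier that the calculation finds for this reaction is 29.1 kcal/mol. This reaction's barrier falls inside the span of eight of ten of the card's barriers. The estimate missed by 2.3 kcal/mol, too high; that is larger than the card's mean error of 1.0 kcal/mol. At the saddle point, C9-C1: between 2.09 Å and 2.14 Å in eight of ten of the card's reactions, 2.11 Å by the card's estimate, 2.11 Å in the calculation.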